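The forecaster thought at once of a sigmatropic shift on seeing `C/[CH:4]=[CH:1]/[CH2:6][O:2]/[CH:9]=[CH:7]/C1CC1`. Let us draw what it saw. Six atoms matter: C4, C1, C6, O2, C9 and C7. The product is `C[C@@H:4]([CH:1]=[CH2:6])[C@@H:7](C1CC1)[CH:9]=[O:2]`. C7-C4 forms and O2-C6 breaks. C9-O2 rises to a double bond, and so does C6-C1. C7-C9 drops to a single bond, and so does C1-C4. C4 bears a methyl group and C7 bears a cyclopropyl group, and these are the two carbons that join.

Now the reasoning. The forecaster expected no intermediate. It reasoned that the barrier would be set by the cost of bending the chain into a chair and by how evenly breaking and making would be shared. The forecaster argued that alkyl groups at the joining ends would push the barrier somewhat above that of the bare parent. It mistakenly took partial unsaturation to be developing at C7, an alkene carbon that in fact becomes saturated, and thought that the cyclopropyl group could spread this out and would give part of that penalty back. The oxygen end carries no substituent, and the forecaster expected the cleavage there to behave normally. It reasoned that the polarisation of this kind of rearrangement would put breaking somewhat ahead of making. The carbon-oxygen bond should therefore be stretched already while the new carbon-carbon contact would still be long. The forecaster judged that the saddle point would look neither like the reactant nor like the product.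

Let us turn to the optimised structures, geometry before anything else. The reacting atoms form a ring of six atoms at the transition state, a chair. For the new bond the saddle point has C7-C4 at 2.42 Å at the transition state, on its way to C7-C4 at 1.55 Å at the product end of the path. On that distance, the blind forecast of 2.28 Å for C7-C4 at the transition state came out 0.14 Å too short, which counts as a hit. The ether bond starts with O2-C6 at 1.42 Å at the reactant end of the path, and at the saddle point we find O2-C6 at 2.00 Å at the transition state. The forecast of 1.93 Å for O2-C6 came out 0.07 Å too short, which counts as a hit.

Lengths are one scale; bond orders are another, and a convention is needed here: charges are IAO charges and bond orders are Wiberg bond orders in the IAO basis, at B3LYP-D3(BJ)/def2-SVP. On that scale C7-C4 has made 30% of its change in bond order at the transition state, and O2-C6 has made 61% of its change in bond order. If we put the two on one footing, the two forming and breaking bonds have made 46% of their change in bond order on average. As to where the saddle point sits along the path, the blind forecast that the transition state would be central holds: this is a central transition state.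

What remains on our whiteboard is the height of the climb. A word on bookkeeping: energies are given in electronic energy at ωB97M-V/def2-TZVP//B3LYP-D3(BJ)/def2-SVP in the gas phase, unless something else is named, and a barrier is counted from the reactant at its lowest located minimum. For this chair the calculation gives a 30.9 kcal/mol barrier in electronic energy above the reactant at its lowest located minimum at ωB97M-V/def2-TZVP//B3LYP-D3(BJ)/def2-SVP in the gas phase. Against that number, the blind forecast of 29.0 kcal/mol for the barrier in electronic energy above the reactant at its lowest located minimum at ωB97M-V/def2-TZVP//B3LYP-D3(BJ)/def2-SVP in the gas phase came out 1.9 kcal/mol too low, which counts as a hit.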